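In `Clc1ccc([CH:7]=[N+:4]=[N-:1])cc1` the diazo carbon C7 carries the chlorophenyl group and a hydrogen, and it is bonded to N4, which is bonded to the terminal N1. In `CCOC[C:9]#[CH:3]` the terminal alkyne carbon C3 bears a hydrogen, and C9 bears the ethoxymethyl group. The step as drawn is `Clc1ccc([CH:7]=[N+:4]=[N-:1])cc1.CCOC[C:9]#[CH:3]>>CCOC[C:9]1=[CH:3][C@H:7](c2ccc(Cl)cc2)[N:4]=[N:1]1`. C7-C3 and N1-C9 are the new bonds, and they close a ring of five atoms in the product, where C7-N4 drops to a single bond and C3-C9 drops to a double bond. The step drawn here, read from left to right, is a 1,3-dipolar cycloaddition of a diazo compound to an alkyne.

The forecaster reasoned that the aryl group would stabilise the diazo compound by conjugation and leave it less reactive. The forecaster expected only a moderate electronic match from the weakly activating alkoxymethyl group on the alkyne. The forecaster argued that both linear fragments would have to distort on the way to the transition state and that weak donor-acceptor pairing would not offset much of the cost. For the overall energy, the forecaster reasoned that two new sigma bonds in place of weak pi bonds would make the step clearly downhill. It thought that the loss of delocalisation in the diazo unit and the tetrahedral C7 in the ring would limit the energy released.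

For the energies that follow, unless something else is named, barriers are counted from the separated molecules and given in electronic energy, in the gas phase, at ωB97M-V/def2-TZVP//B3LYP-D3(BJ)/def2-SVP. The calculation finds a 14.7 kcal/mol barrier above the separated molecules, in electronic energy at ωB97M-V/def2-TZVP//B3LYP-D3(BJ)/def2-SVP in the gas phase. The blind forecast of 17.0 kcal/mol for the barrier in electronic energy above the separated molecules at ωB97M-V/def2-TZVP//B3LYP-D3(BJ)/def2-SVP in the gas phase proved 2.3 kcal/mol too high.

Taking the other starting point, the same saddle point carries an 18.5 kcal/mol barrier above the complex of the two partners, in electronic energy at ωB97M-V/def2-TZVP//B3LYP-D3(BJ)/def2-SVP in the gas phase. The distance between the two starting points can also be read at the level of the geometry. Counted from the complex of the two partners the barrier in electronic energy at B3LYP-D3(BJ)/def2-SVP in the gas phase is 5.0 kcal/mol higher than counted from the separated molecules. The depth of the complex is no sharp number here: in a double-zeta basis close partners borrow each other's basis functions, and that lowers both the complex and the transition state by a few kcal/mol against the separated molecules.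

The level of theory is the next thing to vary. On the geometries optimised at B3LYP-D3(BJ)/def2-SVP, the saddle point's and those of the minima on both sides, the barrier in electronic energy above the separated molecules in the gas phase comes to 11.3 kcal/mol at B3LYP-D3(BJ)/def2-SVP, 13.5 kcal/mol at B3LYP-D3(BJ)/def2-TZVP, 14.7 kcal/mol at M06-2X/6-311+G(d,p), 16.8 kcal/mol at M06-2X/def2-TZVP and 14.7 kcal/mol at ωB97M-V/def2-TZVP. With the functional kept, going from B3LYP-D3(BJ)/def2-SVP to B3LYP-D3(BJ)/def2-TZVP//B3LYP-D3(BJ)/def2-SVP, in electronic energy in the gas phase, raises the barrier, counted from the separated molecules, by 2.2 kcal/mol. With a change of functional as well, going from B3LYP-D3(BJ)/def2-SVP to M06-2X/6-311+G(d,p)//B3LYP-D3(BJ)/def2-SVP, in electronic energy in the gas phase, raises the barrier, counted from the separated molecules, by 3.4 kcal/mol. The second basis set of that functional gives its own step: going from B3LYP-D3(BJ)/def2-SVP to M06-2X/def2-TZVP//B3LYP-D3(BJ)/def2-SVP, in electronic energy in the gas phase, raises the barrier, counted from the separated molecules, by 5.5 kcal/mol.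

A continuum treatment of the medium comes last. The barrier, counted from the separated molecules, rises by 1.4 kcal/mol on the way from the gas phase into a conductor-like polarizable continuum model of acetonitrile, at B3LYP-D3(BJ)/def2-SVP, in electronic energy. In the second model of that solvent, the barrier, counted from the separated molecules, moves by 0.8 kcal/mol on the way from the gas phase into the SMD (solvation model based on density) continuum model of acetonitrile, at B3LYP-D3(BJ)/def2-SVP, in electronic energy: the two values count as about the same. With the other solvent, the barrier, counted from the separated molecules, moves by 0.8 kcal/mol on the way from the gas phase into a conductor-like polarizable continuum model of toluene, at B3LYP-D3(BJ)/def2-SVP, in electronic energy: the two values count as about the same. In its second model, the barrier, counted from the separated molecules, moves by 0.4 kcal/mol on the way from the gas phase into the SMD (solvation model based on density) continuum model of toluene, at B3LYP-D3(BJ)/def2-SVP, in electronic energy: the two values count as about the same.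

There remains the place where the step leads. The step comes to a reaction energy of -54.2 kcal/mol between the separate, relaxed molecules of the two sides, in electronic energy at ωB97M-V/def2-TZVP//B3LYP-D3(BJ)/def2-SVP in the gas phase. The blind forecast of -38.0 kcal/mol for the reaction energy in electronic energy between the separate, relaxed molecules of the two sides at ωB97M-V/def2-TZVP//B3LYP-D3(BJ)/def2-SVP in the gas phase proved 16.2 kcal/mol too high. The path shows a reaction energy of -50.4 kcal/mol between the minima at the two ends of the path, in electronic energy at ωB97M-V/def2-TZVP//B3LYP-D3(BJ)/def2-SVP in the gas phase. The calculation also has a reaction energy of -45.4 kcal/mol between the minima at the two ends of the path, in electronic energy at B3LYP-D3(BJ)/def2-SVP in the gas phase.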